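Look at the two partners on the board, `Fc1ccccc1C[C:1]#[CH:7]` and `C[S:8][OH:2]`. In the alkyne, C1 carries a methylene group that leads to a benzene ring, and C7 carries only its own hydrogen. On that ring, the fluorine stands on the carbon next to the one bearing the methylene group. In the other partner, S8 carries a methyl group and O2, and O2 carries H2. Now read the whole change as drawn: `Fc1ccccc1C[C:1]#[CH:7].C[S:8][OH:2]>>C[S@:8](/[CH:7]=[CH:1]/Cc1ccccc1F)=[O:2]`. As drawn, from left to right, this step is a syn addition of a sulfenic acid to an alkyne over five centres, giving the vinyl sulfoxide.

On the right of the arrow, S8 carries its methyl group, O2 and C7, and C1 carries the former H2 next to its methylene group. C7 still has its own hydrogen. You can count the changes off the drawing. Two bonds form, C7-S8 and C1-H2, and one breaks, O2-H2. C1-C7 is drawn triple on the left and double on the right, and S8-O2 is drawn single on the left and double on the right. Five atoms are involved: C1, C7, S8, O2 and H2.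

Two conventions before you follow the path. For the bonds, by bond order is meant the Wiberg bond order in the IAO basis. For the energies, the level is B3LYP-D3(BJ)/def2-SVP in the gas phase, the energies are given in electronic energy and a barrier is counted from the complex of the two partners, unless something else is named.

Keep your eye on H2 and on S8. At 26% of the stretch of the path in which the bonds change, the electronic energy at B3LYP-D3(BJ)/def2-SVP in the gas phase is 17.1 kcal/mol above the complex of the two partners, with C1-H2 at 1.75 Å (bond order 0.13), C7-S8 at 2.52 Å (0.20), O2-H2 at 1.02 Å (0.73).

Where does the transition state lie? The transition state is reached at 44% of the stretch of the path in which the bonds change. How far have the bond changes come there? Judged by how far the bond changes have come at the transition state, 39% on average (under 40% early, over 60% late), the transition state is early; the per cent of the stretch says where it lies on the way, which is another measure. How high is it, then? Here the calculation gives a barrier of 20.6 kcal/mol at B3LYP-D3(BJ)/def2-SVP in the gas phase, in electronic energy, above the complex of the two partners. Right beside it stands a barrier of 23.1 kcal/mol at ωB97M-V/def2-TZVP//B3LYP-D3(BJ)/def2-SVP in the gas phase, in electronic energy, above the complex of the two partners.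

Do O2-H2 and C1-H2 change together or one after the other? Along the path O2-H2 and C1-H2 change together. The path has a single stage. And the whole set of bonds: where is each one half changed? C1-H2 is half changed at 47% of the stretch of the path in which the bonds change, C7-S8 is half changed at 45% of that stretch, and O2-H2 is half changed at 47% of that stretch.

Now go past the top and look at O2-H2 once more, and at C1-H2. At 98% of the stretch of the path in which the bonds change, the electronic energy at B3LYP-D3(BJ)/def2-SVP in the gas phase is 8.0 kcal/mol below the complex of the two partners, with C1-H2 at 1.10 Å (bond order 0.86), C7-S8 at 1.88 Å (0.83), O2-H2 at 1.88 Å (0.06).

The path goes on beyond the point at 98% of that stretch: the energy there is still 7.8 kcal/mol above the minimum at the product end of the path. The step comes with a -15.8 kcal/mol reaction energy at B3LYP-D3(BJ)/def2-SVP in the gas phase, in electronic energy, between the minima at the two ends of the path. Oxidised sulfur needs a larger basis than def2-SVP. This step's reaction energy is better taken from ωB97M-V/def2-TZVP, which on the same geometries gives -24.0 kcal/mol.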